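`CC(C)[CH2:6][CH2:1][NH2:2]`

The reacting carbon C1 carries the amino nitrogen N2, two hydrogens, one of them H1, and the methylene carbon C6, which in turn bears an isopropyl group: `CC(C)[CH2:6][CH2:1][NH2:2]>>[NH2+:2]=[CH-:1].CC(C)[CH3:6]`. Sorted by what happens to the bonds, this step stands with steps that start from one molecule, from two public data sets, recomputed at one level, in which likewise a carbon-hydrogen bond forms, a carbon-carbon bond breaks, a carbon-hydrogen bond breaks and a carbon-nitrogen single bond becomes a double bond. In the steps of one class the same bonds change and the same ones share an atom; the members have at most 10 non-hydrogen atoms. The reactant `CC(C)[CH2:6][CH2:1][NH2:2]` is a single neutral molecule, a primary amine on a branched carbon chain, and it gives two products. Two bonds break, both at C1: C1-C6 and C1-H1. The break of C1-C6 separates the unit of C1 and N2 from the chain. One bond forms, C6-H1, between the carbon and the hydrogen that C1 has lost. At the saddle point three of the four named atoms form a ring and the fourth lies outside it. In the hydrocarbon product `CC(C)[CH3:6]`, isobutane, C6 is a methyl group on the former isopropyl carbon. In the second product `[CH-:1]=[NH2+:2]`, C1-N2 rises to a double bond; C1 bears one hydrogen and a formal negative charge, and N2 bears two hydrogens and a formal positive charge, with the two charges on neighbouring atoms of a fragment that is neutral overall. Both barriers count from the minimum at the reactant end of the path, at B3LYP-D3(BJ)/def2-SVP in the gas phase, with geometries and harmonic frequencies of that level; in this class one molecule passes through the saddle point. The zero-point energy is the vibrational energy left at absolute zero; the saddle point's share less the starting point's is added to the electronic barrier. This step has an electronic barrier of 96.4 kcal/mol; with zero-point energy it stands at 92.0 kcal/mol: a correction of -4.4 kcal/mol. Among 89 steps of this class the correction runs from -5.6 kcal/mol to -4.2 kcal/mol in four cases of five, with -5.0 kcal/mol as its median; the step told here lies inside that range. A margin of 0.8 kcal/mol around the electronic barrier less 5.0 kcal/mol took in at least four in five of these steps: keep it for a further step. What the median correction gives here, 91.4 kcal/mol, misses the computed 92.0 kcal/mol by 0.6 kcal/mol: inside the margin.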